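Let us begin with the two molecules as drawn, before any energy comes into it. Take the azide, `C[N:5]=[N+:4]=[N-:1]`, and the alkyne, `COC(=O)C[C:8]#[C:7]C`. What sits on the atoms that are going to react? Along the azide chain, N5 carries a methyl group, N4 stands in the middle, and N1 is the bare end with nothing on it. On the alkyne, C7 carries a methyl group, and C8 carries a methylene group that leads on to the ester group. You can see that each alkyne carbon has one carbon neighbour outside the triple bond, and that the ester group hangs on the C8 side alone.

Where is the fork? N1 and N5 each bond to one alkyne carbon, a ring of five atoms closes, and you have two ways of pairing the ends. On path 2, N5-C8 and N1-C7 form: `C[N:5]=[N+:4]=[N-:1].COC(=O)C[C:8]#[C:7]C>>COC(=O)C[c:8]1[n:5](C)[n:4][n:1][c:7]1C`. This puts the methylated nitrogen next to the carbon with the ester side chain, in `COC(=O)C[c:8]1[c:7](C)[n:1][n:4][n:5]1C`. On path 1, N5-C7 and N1-C8 form: `C[N:5]=[N+:4]=[N-:1].COC(=O)C[C:8]#[C:7]C>>COC(=O)C[c:8]1[n:1][n:4][n:5](C)[c:7]1C`. This puts the methylated nitrogen next to the carbon with the methyl group, in `COC(=O)Cc1nnn(C)c1C`.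

One word on terms before we follow them: bond orders are Wiberg bond orders in the IAO basis and charges are IAO charges, at B3LYP-D3(BJ)/def2-SVP. Now the open questions. How far have the new bonds come when each path reaches its transition state? How high does each barrier stand? And can the two paths be told apart at all?

Take path 2, where the reacting atoms form a ring of five atoms at the saddle point. Which of the two forming bonds is the tighter one? N1-C7 at the transition state of path 2, 2.13 Å, is shorter than N5-C8, 2.23 Å. Now turn to path 1, again with a ring of five reacting atoms. What do you find there? N1-C8 at the transition state of path 1, 2.17 Å, is shorter than N5-C7, 2.28 Å.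

So much for the geometry; what about the heights? Here is the convention for every energy from now on: unless something else is named, barriers are counted from the separated molecules and given in electronic energy, in the gas phase, at ωB97M-V/def2-TZVP//B3LYP-D3(BJ)/def2-SVP. Setting the two paths side by side, the calculation has it that the barrier in electronic energy above the separated molecules at ωB97M-V/def2-TZVP//B3LYP-D3(BJ)/def2-SVP in the gas phase on path 2, 19.2 kcal/mol, and that on path 1, 19.4 kcal/mol, are about the same. As a gap, the barrier in electronic energy above the separated molecules at ωB97M-V/def2-TZVP//B3LYP-D3(BJ)/def2-SVP in the gas phase of path 1 and that of path 2 lie 0.2 kcal/mol apart, which counts as about the same. And the verdict? Path 2 and path 1 lie too close to name a winner.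

What can you still say about the two saddle points? Ask next whether the two new bonds keep pace with each other. N1-C7 and N5-C8 are about equally far along at the transition state of path 2, and N1-C8 and N5-C7 are about equally far along at the transition state of path 1. Where on the road from the separated molecules to the ring do these structures stand? The transition state is early in both paths.

Then the charges, starting with the nitrogen ends. The two paths are about the same in the charge on N5 and the charge on N1, all at the transition state. What about the alkyne carbons, where the pairing differs? The computed structure of the first pairing has a charge of -0.03 e on C8 at the transition state of path 2 and a charge of -0.04 e on C7. The rival pairing has a charge of 0.01 e on C7 at the transition state of path 1 and a charge of -0.07 e on C8.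

And the far end of each path, the two finished rings? The reaction energy in electronic energy between the separate, relaxed molecules of the two sides at ωB97M-V/def2-TZVP//B3LYP-D3(BJ)/def2-SVP in the gas phase on path 2, -76.0 kcal/mol, is higher than that on path 1, -77.2 kcal/mol. Finally, you can set a second pair of barriers beside the first: the barrier in electronic energy above the separated molecules at B3LYP-D3(BJ)/def2-SVP in the gas phase on path 2, 12.8 kcal/mol, and that on path 1, 13.6 kcal/mol, are about the same.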